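The reactant end of the path holds two separate molecules, the nitrile sulfide `CC[C:6]#[N+:9][S-:1]` and the cyano compound `CCC[C:5]#[N:7]`, and the step as drawn is `CC[C:6]#[N+:9][S-:1].CCC[C:5]#[N:7]>>CCC[c:5]1[s:1][n:9][c:6](CC)[n:7]1`. In the nitrile sulfide a chain of three atoms runs from C6 through N9 to S1. C6 bears an ethyl group and is joined to N9 by a triple bond; N9 carries the formal positive charge and S1, at the open end of the chain, the formal negative charge. In the second molecule C5 bears a propyl group and is joined to N7 by a triple bond. The product `CCC[c:5]1[s:1][n:9][c:6](CC)[n:7]1` is a five-membered ring whose atoms run S1, C5, N7, C6, N9, with the propyl group on C5 and the ethyl group on C6. Reading the two sides against each other, two bonds must form: C6-N7 and S1-C5. Each end of the three-atom chain thus finds one atom of the cyano group. The sulfur-nitrogen bond of the chain is kept and becomes part of the ring. C6-N9 and N7-C5, triple as drawn in the two molecules, both end up as ring bonds. As drawn, from left to right, this step is a 1,3-dipolar cycloaddition of a nitrile sulfide to a cyano group.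

Energies are given in electronic energy at B3LYP-D3(BJ)/def2-SVP in the gas phase and a barrier is counted from the complex of the two partners, unless something else is named. The bond orders are of Wiberg's kind, in the IAO basis. The path has a single stage. Along the path, the atoms to watch are C6 with N7 and S1 with C5, the two pairs that have to join. How high is the barrier between the complex and the product end? The calculation finds a 15.3 kcal/mol barrier in electronic energy above the complex of the two partners at B3LYP-D3(BJ)/def2-SVP in the gas phase, beside a 17.2 kcal/mol barrier in electronic energy above the complex of the two partners at ωB97M-V/def2-TZVP//B3LYP-D3(BJ)/def2-SVP in the gas phase. Where on the path does the transition state lie? The transition state lies at 32% of the stretch of the path in which the bonds change. Turning to C6-N7 and S1-C5, the point at 32% of the stretch of the path in which the bonds change has an electronic energy at B3LYP-D3(BJ)/def2-SVP in the gas phase of 15.3 kcal/mol above the complex of the two partners, with 2.05 Å for C6-N7 (bond order 0.30), 2.64 Å for S1-C5 (0.26). How far along is the transition state in its bond changes? Judged by how far the bond changes have come at the transition state, 23% on average (under 40% early, over 60% late), the transition state is early; the per cent of the stretch says where it lies on the way, which is another measure. Looking then at C6-N7 and S1-C5 again, the point at 99% of the stretch of the path in which the bonds change has an electronic energy at B3LYP-D3(BJ)/def2-SVP in the gas phase of 31.8 kcal/mol below the complex of the two partners, with 1.40 Å for C6-N7 (bond order 1.18), 1.83 Å for S1-C5 (1.09). At 99% of that stretch the path is not yet at its end: the energy there lies 7.2 kcal/mol above the minimum at the product end of the path. The calculation gives a reaction energy that comes to -39.0 kcal/mol in electronic energy between the minima at the two ends of the path at B3LYP-D3(BJ)/def2-SVP in the gas phase.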